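The question is what the step `C[S:4]C.CC[CH:2](CC)[F:6]>>CC[CH:2](CC)[S+:4](C)C.[F-:6]` costs and what its transition state looks like. The forecaster saw the structures, the bonds that change, the level and the medium, and it saw no number of the calculation. As drawn, from left to right, this step is a bimolecular alkylation of a sulfide by an alkyl halide to a sulfonium salt. Partner A is `C[S:4]C`, which bears S4, and partner B is `CC[CH:2]([F:6])CC`, which bears C2 and F6.

The drawing shows S4 carrying two methyl groups. C2 carries F6, one hydrogen and two ethyl groups. Both partners are neutral as drawn, and the products are a cation centred on S4 and a free fluoride anion. S4-C2 forms and C2-F6 breaks in the same step.

The forecaster reasoned that fluorine was a poor leaving group from carbon because the carbon-fluorine bond was short and strong. It pictured fluoride as a small, hard anion that gained little from delocalization. The forecaster judged the sulfur of partner A a soft and moderate nucleophile. It assumed that the two methyl groups would give the product cation only weak stabilization. The forecaster thought a secondary carbon an unfavourable site of attack. It concluded that these features would make the step unfavourable, and it guessed a figure for the barrier above the complex. The forecaster reasoned that a step strongly uphill in electronic energy should have a transition state resembling the products. It expected a late transition state. C2-F6 should be stretched far beyond its normal length there. S4-C2 should be longer than in the product and should already be well on its way.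

Now the calculation. What follows is electronic energy at ωB97X-D/def2-TZVP on geometries from B3LYP-D3(BJ)/ma-def2-SVP (with p functions on hydrogen) in a conductor-like polarizable continuum model of acetonitrile wherever nothing else is named, with each barrier counted from the complex of the two partners; the geometries were optimised in that medium too. Across the step the calculation has a reaction energy in electronic energy between the minima at the two ends of the path at ωB97X-D/def2-TZVP//B3LYP-D3(BJ)/ma-def2-SVP (with p functions on hydrogen) in a conductor-like polarizable continuum model of acetonitrile that comes to 18.1 kcal/mol. How high is the climb? Keeping the structures of the saddle point and of the minima on both sides as B3LYP-D3(BJ)/ma-def2-SVP (with p functions on hydrogen) gave them, the barrier in electronic energy above the complex of the two partners in a conductor-like polarizable continuum model of acetonitrile is 31.8 kcal/mol at B3LYP-D3(BJ)/ma-def2-SVP (with p functions on hydrogen), 34.2 kcal/mol at B3LYP-D3(BJ)/def2-TZVP, 42.4 kcal/mol at M06-2X/def2-TZVP, 38.9 kcal/mol at PBE0-D3(BJ)/def2-TZVP and 41.2 kcal/mol at ωB97X-D/def2-TZVP. The blind forecast of 42.0 kcal/mol for the barrier in electronic energy above the complex of the two partners at ωB97X-D/def2-TZVP//B3LYP-D3(BJ)/ma-def2-SVP (with p functions on hydrogen) in a conductor-like polarizable continuum model of acetonitrile was 0.8 kcal/mol too high, which counts as a hit.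

What shape does the path take? The path has a single stage. At its summit the three reacting atoms make an angle S4-C2-F6 of 156° at the transition state. How long are the changing bonds there? The breaking bond comes with C2-F6 measuring 1.43 Å at the reactant end of the path and C2-F6 measuring 2.22 Å at the transition state. The forecast of 2.05 Å for C2-F6 was 0.17 Å too short. For the forming bond the optimised structures show S4-C2 measuring 1.86 Å at the product end of the path and S4-C2 measuring 2.48 Å at the transition state. The forecast of 2.35 Å for S4-C2 was 0.13 Å too short, which counts as a hit.

What does each partner pay to reach this structure? The electronic distortion energy of partner A at B3LYP-D3(BJ)/ma-def2-SVP (with p functions on hydrogen) in a conductor-like polarizable continuum model of acetonitrile, 0.3 kcal/mol, is smaller than that of partner B, 43.4 kcal/mol. Between the two of them the calculation counts an electronic interaction energy of -15.5 kcal/mol between the two distorted partners at the transition state at B3LYP-D3(BJ)/ma-def2-SVP (with p functions on hydrogen) in a conductor-like polarizable continuum model of acetonitrile. Which way do the frontier orbitals point? The gap from the HOMO of partner B to the LUMO of partner A at B3LYP-D3(BJ)/ma-def2-SVP (with p functions on hydrogen), 9.2 eV, is larger than the gap from the HOMO of partner A to the LUMO of partner B at B3LYP-D3(BJ)/ma-def2-SVP (with p functions on hydrogen), 6.7 eV.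

Where does the charge go? By bond order is meant the Wiberg bond order in the IAO basis, by charge the IAO charge, at B3LYP-D3(BJ)/ma-def2-SVP (with p functions on hydrogen). Sulfur has a charge of 0.04 e on S4 at the reactant end of the path and a charge of 0.29 e on S4 at the transition state. Fluorine has a charge of -0.39 e on F6 at the reactant end of the path and a charge of -0.83 e on F6 at the transition state. Between the partners, partner A has given up 0.33 e of charge at the transition state, and partner B has taken up 0.33 e of charge at the transition state.

How far have the bonds come? The computed structure carries a bond order of 0.41 for S4-C2 at the transition state and a bond order of 0.20 for C2-F6. S4-C2 has covered 45% of the way to its product bond order, and C2-F6 has covered 78% of the way to its product bond order. The two forming and breaking bonds have made 62% of their change in bond order on average. The blind forecast that the transition state would be late holds: the saddle point is late.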